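`C[C:8](C)=[N+:2]=[N-:6].CCC(=O)[C:7](C)=[CH2:3]`

Two methyl groups sit on C8, the carbon end of the diazo compound `C[C:8](C)=[N+:2]=[N-:6]`, and N2 and N6 follow it in a chain. In the other molecule, `CCC(=O)[C:7](C)=[CH2:3]`, C7 bears a methyl group and the carbonyl group of the ketone, while C3 is a bare methylene end. The step as drawn is `C[C:8](C)=[N+:2]=[N-:6].CCC(=O)[C:7](C)=[CH2:3]>>CCC(=O)[C@:7]1(C)[C:8](C)(C)[N:2]=[N:6][CH2:3]1`.

As drawn, from left to right, this step is a 1,3-dipolar cycloaddition of a diazo compound to an alkene.

What changes in the drawing? C8-C7 forms and N6-C3 forms. C8-N2 drops to a single bond, and C7-C3 drops to a single bond. The product holds a five-membered ring of C7, C8, N2, N6 and C3, with a double bond between the two nitrogens.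

How high should the climb be? The forecaster reasoned that a new quaternary centre at C7 beside another at C8 would raise the barrier. It expected the ketone to lower the barrier through the frontier orbitals.

How much energy should the step release? The forecaster reasoned that trading two pi bonds for two sigma bonds should release plenty. It expected the adjacent quaternary carbons and the lost conjugation of the ketone to temper that release.

Now the calculation. Unless something else is named, an energy here is an electronic energy at ωB97M-V/def2-TZVP on geometries from B3LYP-D3(BJ)/def2-SVP in the gas phase and a barrier is counted from the separated molecules. The saddle point of this path, with the ketone's carbonyl group s-trans to the reacting C7-C3 double bond, stands at a barrier of 10.7 kcal/mol at ωB97M-V/def2-TZVP//B3LYP-D3(BJ)/def2-SVP in the gas phase, in electronic energy, above the separated molecules. On the height of the climb, the blind forecast of 13.0 kcal/mol for the barrier in electronic energy above the separated molecules at ωB97M-V/def2-TZVP//B3LYP-D3(BJ)/def2-SVP in the gas phase proved 2.3 kcal/mol too high.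

Does that figure change with the kind of energy? Zero-point energy comes first, and with it the step has a barrier of 12.9 kcal/mol at ωB97M-V/def2-TZVP//B3LYP-D3(BJ)/def2-SVP in the gas phase, in electronic energy with zero-point energy, above the separated molecules. Enthalpy comes next, with a barrier of 11.8 kcal/mol at ωB97M-V/def2-TZVP//B3LYP-D3(BJ)/def2-SVP in the gas phase, in enthalpy, above the separated molecules. Free energy then gives a barrier of 26.6 kcal/mol at ωB97M-V/def2-TZVP//B3LYP-D3(BJ)/def2-SVP in the gas phase, in free energy (harmonic, 1 atm), above the separated molecules. The treatment of the low modes gives a barrier of 27.0 kcal/mol at ωB97M-V/def2-TZVP//B3LYP-D3(BJ)/def2-SVP in the gas phase, in free energy (low modes after Grimme, 1 atm), above the separated molecules.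

What remains is the standard state. For dissolved molecules, the standard state of a free energy is a fixed concentration of each species, in place of the fixed pressure of a gas. The harmonic treatment on that footing yields a barrier of 24.7 kcal/mol at ωB97M-V/def2-TZVP//B3LYP-D3(BJ)/def2-SVP in the gas phase, in free energy (harmonic, 1 M), above the separated molecules. The low-mode treatment yields a barrier of 25.1 kcal/mol at ωB97M-V/def2-TZVP//B3LYP-D3(BJ)/def2-SVP in the gas phase, in free energy (low modes after Grimme, 1 M), above the separated molecules.

Where does the step lead? The path ends with a -30.3 kcal/mol reaction energy at ωB97M-V/def2-TZVP//B3LYP-D3(BJ)/def2-SVP in the gas phase, in electronic energy, between the minima at the two ends of the path. The same pair of minima has a -20.2 kcal/mol reaction energy at B3LYP-D3(BJ)/def2-SVP in the gas phase, in electronic energy, between the minima at the two ends of the path. The two sides have a -38.8 kcal/mol reaction energy at ωB97M-V/def2-TZVP//B3LYP-D3(BJ)/def2-SVP in the gas phase, in electronic energy, between the separate, relaxed molecules of the two sides. The blind forecast of -36.0 kcal/mol for the reaction energy in electronic energy between the separate, relaxed molecules of the two sides at ωB97M-V/def2-TZVP//B3LYP-D3(BJ)/def2-SVP in the gas phase proved 2.8 kcal/mol too high.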